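Look at the reactant with me, `O=[C:1]1CC[N:2]=[CH:8][NH:3]1`, and read off what sits around the reacting atoms. C1 is a carbonyl carbon inside a six-membered ring. On one side it is bonded to N3, which bears a hydrogen; on the other side a chain of two methylene groups runs round to N2. Between the two nitrogens stands C8, which bears one hydrogen and is drawn with a double bond to N2.

Now the product, `[H]/[N:3]=[CH:8]/[N:2]1CC[C:1]1=O`. What is different? C1 keeps its oxygen and its methylene neighbour, and the ring that holds it now counts four atoms. The bond C1-N2 forms. The bond N3-C1 breaks. The bond N3-C8 rises to a double bond, and C8-N2 drops to a single bond. So the acyl carbon is handed from one nitrogen of the three-atom unit to the other, and the reacting atoms C1, N2, C8 and N3 make a ring of four at the saddle point.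

What would you expect from the drawings alone? A forecaster who saw only the structures reasoned that the lone pair on N2 attacks C1 while the old amide bond is released. The forecaster pictured C1 as partly bonded to both nitrogens, and it thought both distances would be stretched beyond those of ordinary bonds. The forecaster argued that the breaking bond begins with partial double-bond character, so it should have given up more bond order than the forming bond has taken on. The forecaster expected a costly step, since it judged a four-centred arrangement to be demanding, amide conjugation to be given up at N3, and the small-ring product to lie above the reactant.

How long are the two bonds at the saddle point? The calculation gives this comparison: N3-C1 at the transition state, 1.72 Å, is shorter than C1-N2, 1.89 Å. On the forming bond, the blind forecast of 1.80 Å for C1-N2 at the transition state came out 0.09 Å too short, which counts as a hit. On the breaking bond, the forecast of 1.82 Å for N3-C1 came out 0.10 Å too long, which counts as a hit.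

How far has each bond come? A word on the scale: bond orders are Wiberg bond orders in the IAO basis and charges are IAO charges, at B3LYP-D3(BJ)/def2-SVP on the data set's geometries. The calculation gives a C1-N2 bond order of 0.46 at the transition state and an N3-C1 bond order of 0.60. Expressed as shares, C1-N2 has made 41% of its change in bond order, and N3-C1 has made 47% of its change in bond order. The blind forecast that N3-C1 would be further along than C1-N2 at the transition state has the numbers leaning in its favour: these shares put N3-C1 ahead, though it does not lead by enough on every measure for a firm call. And the two bonds to C8? There the calculation gives an N3-C8 bond order of 1.59 at the transition state and a C8-N2 bond order of 1.34. Where does that place the saddle point between the two sides? By the calculation, this is a central transition state.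

Now you can ask about energy, and a convention is needed: what follows is electronic energy at B3LYP-D3/TZVP in the gas phase wherever nothing else is named, with each barrier counted from the reactant as the data set optimised it on its own. The energies are the RGD1 data set's own, at B3LYP-D3/TZVP; the set assigned the saddle point to this reaction with a trained classifier and reports no path followed from it at a DFT level; bond orders and charges are ours, at B3LYP-D3(BJ)/def2-SVP on the data set's geometries. How high is the climb? The calculation gives a barrier of 71.2 kcal/mol in electronic energy at B3LYP-D3/TZVP in the gas phase (above the reactant as the data set optimised it on its own). On that number, the blind forecast of 48.0 kcal/mol for the barrier in electronic energy at B3LYP-D3/TZVP in the gas phase (above the reactant as the data set optimised it on its own) came out 23.2 kcal/mol too low. How do the two sides compare? The calculation gives a reaction energy of 19.4 kcal/mol in electronic energy at B3LYP-D3/TZVP in the gas phase (between the molecules of the two sides, each as the data set optimised it on its own). For the way back, the calculation gives a reverse barrier of 51.8 kcal/mol in electronic energy at B3LYP-D3/TZVP in the gas phase (above the product as the data set optimised it on its own).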